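`COC[C@@H:7]1[C:1](=O)[CH:9]=[C:3]1OC`

Ask of C1-C7, C3-C7, C9-C3 and C1-C9 what has to be made and what has to be broken in this reaction: `COC[C@@H:7]1[C:1](=O)[CH:9]=[C:3]1OC>>COC/[CH:7]=[C:3](/OC)[CH:9]=[C:1]=O`. As drawn, from left to right, this step is an electrocyclic ring opening of a cyclobutenone to a vinylketene. What is gone on the product side? C1-C7 breaks, and you can see that no pair of atoms joins that stood apart in the reactant. What is new, then? The new double bonds are the answer: C3-C7 rises to a double bond and C1-C9 rises to a double bond, while C9-C3 drops to a single bond. The reactant is a four-membered ring of carbon atoms. What do you find on each reacting atom? C1 carries the carbonyl oxygen, C9 carries a hydrogen, C3 carries a methoxy group, and C7 carries a hydrogen and a methoxymethyl group and is a stereocentre. The product is an open chain running from C7 through C3 and C9 to C1, and C1 ends it as the ketene carbon, with double bonds to C9 and to oxygen. And the stereocentre? C7 has become an alkene carbon, and across C3-C7 the product is drawn with the methoxymethyl group and the methoxy group on opposite sides. Reaction energies are differences between the reactant and the product, each at its lowest located minimum; the geometries come from B3LYP-D3(BJ)/def2-SVP and stay the same at both levels; the energies are electronic, in the gas phase. From B3LYP-D3(BJ)/def2-SVP to B3LYP-D3(BJ)/def2-TZVP this step's reaction energy goes from 0.5 kcal/mol to -1.3 kcal/mol; the shift is -1.8 kcal/mol; the reaction energy's sign turns between the two levels. For this class (919 counted steps), the shift has its median at -1.8 kcal/mol; -2.9 kcal/mol to -0.7 kcal/mol holds eight of ten; among those counted, this step lies inside that span. For a further step of this class, take 1.8 kcal/mol off the value at B3LYP-D3(BJ)/def2-SVP, and the result estimates that step's reaction energy at B3LYP-D3(BJ)/def2-TZVP, with a margin of 1.1 kcal/mol, as far as that span reaches from the median; that margin is on the change of level alone. On this step 0.5 kcal/mol less 1.8 kcal/mol gives -1.3 kcal/mol, which is the value computed at B3LYP-D3(BJ)/def2-TZVP to the tenth. B3LYP-D3(BJ)/def2-TZVP puts this step's reaction energy too low: on the same geometries ωB97M-V/def2-TZVP gives +2.5 kcal/mol. Whether the step is uphill or downhill therefore depends on the level.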